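The trifluoromethyl member: `FC(F)(F)c1cs[c:8]([N:2]=[N+:5]=[N-:6])[n:9]1>>FC(F)(F)c1cs[c:8]2[n:2][n:5][n:6][n:9]12`

The tert-butyl member: `CC(C)(C)c1cs[c:8]([N:2]=[N+:5]=[N-:6])[n:9]1>>CC(C)(C)c1cs[c:8]2[n:2][n:5][n:6][n:9]12`

Read from left to right, both reactions drawn here are of one class: each is an azide-tetrazole ring closure.

One group separates the two structures: the trifluoromethyl member carries a trifluoromethyl group on its ring at the spot where the tert-butyl member carries a tert-butyl group. The rest of the drawing is shared. Each starting molecule is a thiazole, a five-membered ring that holds a sulfur atom and the nitrogen N9. C8 stands between the sulfur and N9 and bears an azide chain, attached through N2, with N5 in the middle and N6 at the free end. The changed group sits on the ring carbon bonded to N9. That carbon is unlabelled and keeps its bonds, and the group stands next to N9, an atom that gains a bond.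

The one new bond is N9-N6, which joins the free end of the azide chain to the ring nitrogen. No bond breaks as drawn. C8-N2 rises to a double bond, and C8-N9 and N2-N5 drop to single bonds. In each product, C8, N2, N5, N6 and N9 make up a new five-membered tetrazole ring, fused to the thiazole ring along C8-N9. The changed group stays on its carbon.

For either member a barrier is the height above the reactant at its lowest located minimum; one set of geometries, from B3LYP-D3(BJ)/def2-SVP, serves both kinds of energy, and the harmonic frequencies come from there too; the barriers are told at B3LYP-D3(BJ)/def2-SVP, in the gas phase, all of them; a gap is called only where it is larger than 1.0 kcal/mol; the free energies are for 298.15 K, each molecule taken as an ideal gas at 1 atm.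

The trifluoromethyl member's barrier stands at 26.4 kcal/mol and the tert-butyl member's at 23.3 kcal/mol in electronic energy; the gap is 3.1 kcal/mol, and the lower barrier is the tert-butyl member's.

The barriers in free energy are 26.8 kcal/mol for the trifluoromethyl member and 23.8 kcal/mol for the tert-butyl member: the tert-butyl member has the lower one, by 3.0 kcal/mol.

With the change of the kind of energy the trifluoromethyl member's barrier moves by +0.4 kcal/mol and the tert-butyl member's by +0.5 kcal/mol; the gap between the two, counted as the tert-butyl member's barrier less the trifluoromethyl member's, changes from -3.1 kcal/mol to -3.0 kcal/mol, by 0.1 kcal/mol.

For the 424 pairs counted in this class, which 368 reactions make up, the same change of the kind of energy moves a barrier by 0.3 kcal/mol in the median and a pair's gap by 0.1 kcal/mol, sizes without sign; eight of ten gaps move by 0.3 kcal/mol or less; the order that is called in electronic energy, in 82 pairs, stands in free energy in 79, is turned round in none and is too close to call in 3; the count holds this pair too.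

Where a further pair of the class comes in, take the gap in electronic energy as the estimate of the gap in free energy, usually to within 0.3 kcal/mol; a barrier by itself moves by 0.3 kcal/mol in the median, at least twice as far as a gap (0.1 kcal/mol); what is counted is how the change of the kind of energy carries through a pair, not the error of the harmonic treatment.

With 0.1 kcal/mol, the move of this pair's gap lies within the 0.3 kcal/mol that eight of ten keep; and the order stands: the lower barrier is the tert-butyl member's in electronic energy and in free energy.

How often such an estimate holds was counted on some computed cases of the class; for further cases it may hold less often.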